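The groups on and next to the reacting atoms can be read straight off the drawing: `CC[N:9]=[N+:1]=[N-:6].C/[CH:8]=[CH:5]\[N+](=O)[O-]>>CC[N:9]1[N:1]=[N:6][C@H:5]([N+](=O)[O-])[C@@H:8]1C`. The step drawn here, read from left to right, is a 1,3-dipolar cycloaddition of an azide to an alkene. Two molecules stand on the left. One is ethyl azide, `CC[N:9]=[N+:1]=[N-:6]`, a chain of three nitrogens with the ethyl group on N9, the formal plus charge on the middle atom N1 and the formal minus charge on the end atom N6. The other is a nitroalkene, `C/[CH:8]=[CH:5]\[N+](=O)[O-]`. Its C8 bears a methyl group and one hydrogen, its C5 bears the nitro group and one hydrogen, and the methyl and nitro groups are drawn on the same side of the C8-C5 double bond. One molecule stands on the right, `CC[N:9]1[N:1]=[N:6][C@H:5]([N+](=O)[O-])[C@@H:8]1C`, with a ring of five atoms running N9, N1, N6, C5, C8. Both ring carbons are drawn as stereocentres. Two bonds are new: N9-C8 joins the ethyl-bearing nitrogen to the methyl-bearing carbon, and N6-C5 joins the end nitrogen to the nitro-bearing carbon. No pair of atoms joined on the left comes apart on the right. C8-C5 drops to a single bond, N9-N1 drops to a single bond, and the formal charges on N1 and N6 are gone. By reaction energy is meant the difference between the separate, relaxed molecules of the two sides; electronic energies in the gas phase are used throughout; both levels are run on one set of geometries, from B3LYP-D3(BJ)/def2-SVP. The reaction energy of this step is -27.1 kcal/mol at B3LYP-D3(BJ)/def2-SVP, -20.4 kcal/mol at B3LYP-D3(BJ)/def2-TZVP: the reaction energy shifts by +6.7 kcal/mol. Over 636 counted steps of this class, the median shift is +6.8 kcal/mol, with eight of ten between +6.1 kcal/mol and +8.1 kcal/mol; this step is among those counted and lies inside that span. As to a further step of the class, add 6.8 kcal/mol to its reaction energy at B3LYP-D3(BJ)/def2-SVP to estimate the one at B3LYP-D3(BJ)/def2-TZVP, allowing 1.3 kcal/mol, that span's farthest reach from its median; the margin tells how well the one level can stand in for the other in this class, not how accurate either is. Applied to this step, the rule turns -27.1 kcal/mol into -20.3 kcal/mol (plus 6.8 kcal/mol); at B3LYP-D3(BJ)/def2-TZVP the calculation gives -20.4 kcal/mol; the two values lie 0.1 kcal/mol apart, inside the margin. With the geometries unchanged, a better level, ωB97M-V/def2-TZVP, gives this step a reaction energy of -30.8 kcal/mol.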